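Which bonds have to be made and broken in `[N-:2]=[N+:9]=[O:1].CC(C)/[CH:3]=[CH:4]/C>>CC(C)[C@H:3]1[N:2]=[N:9][O:1][C@@H:4]1C`, and what barrier does the calculation give for this step? As drawn, from left to right, this step is a 1,3-dipolar cycloaddition of nitrous oxide to an alkene. O1-C4 and N2-C3 have to be made. Nothing breaks outright: O1-N9 drops to a single bond, and C4-C3 drops to a single bond. Nitrous oxide is a chain of three atoms, with N9 in the middle bearing the formal positive charge, N2 at one end bearing the formal negative charge, and O1 at the other end. The alkene is trans as drawn, with an isopropyl group and one hydrogen on C3, and a methyl group and one hydrogen on C4. What is new in the product is a neutral five-membered ring, in which C3 and C4 are stereocentres. Barriers from the separated molecules, in electronic energy, in the gas phase, on geometries optimised at B3LYP-D3(BJ)/def2-SVP. At B3LYP/def2-SVP this step's barrier is 29.0 kcal/mol, at B3LYP-D3(BJ)/def2-SVP 23.1 kcal/mol: a move by -5.9 kcal/mol. Among the 284 steps of its class computed alike the median move is -5.6 kcal/mol; between -6.5 kcal/mol and -4.7 kcal/mol lie eight of ten: this step lies inside that span. The rule to carry over to a next step of this class computed alike: barrier at B3LYP/def2-SVP plus the class's median gives the barrier at B3LYP-D3(BJ)/def2-SVP, within 0.9 kcal/mol for eight of ten or more of the steps counted. Left as it stands, this step's 29.0 kcal/mol at B3LYP/def2-SVP lies 5.9 kcal/mol from its barrier at B3LYP-D3(BJ)/def2-SVP; after the median is added the sum, 23.4 kcal/mol, stands 0.3 kcal/mol away, within the allowance. The 284 steps counted include this step.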